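Let us start with what is drawn on the board. On the left stands `[CH2:5]=[CH:2]/[CH:4]=[CH:3]\OC`, with a methoxy group on C3, one end of the diene, while the other end, C5, is a bare methylene. Its partner `C/[CH:7]=[CH:1]/C#N` carries a cyano group on C1 and a methyl group on C7. Two new bonds form, C3-C1 and C5-C7, and a six-membered ring closes. C2-C4 rises to a double bond, while C4-C3, C5-C2 and C7-C1 each drop to a single bond. The path on our board is the exo one.

What height should we pencil in for it? The forecaster pictured a push-pull pairing between the methoxy end of the diene and the cyano end of its partner. It expected the cis-drawn oxygen end of the diene to add a cost to the barrier. It expected the methyl group on C7 to add a further cost. For the overall change, the forecaster reasoned that turning two pi bonds into two new single bonds and closing a ring should release a great deal of energy. It expected lost conjugation around the substituents to trim that gain.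

Now to the energies. Barriers are counted from the separated molecules; unless something else is named they are given in electronic energy, in the gas phase, at ωB97M-V/def2-TZVP//B3LYP-D3(BJ)/def2-SVP. For the saddle point of this path, the calculation gives a barrier in electronic energy above the separated molecules at ωB97M-V/def2-TZVP//B3LYP-D3(BJ)/def2-SVP in the gas phase that comes to 23.3 kcal/mol. On that height, the blind forecast of 19.0 kcal/mol for the barrier in electronic energy above the separated molecules at ωB97M-V/def2-TZVP//B3LYP-D3(BJ)/def2-SVP in the gas phase lies 4.3 kcal/mol under the calculated value. Between the two ends of the reaction we find a reaction energy in electronic energy between the separate, relaxed molecules of the two sides at ωB97M-V/def2-TZVP//B3LYP-D3(BJ)/def2-SVP in the gas phase that comes to -42.0 kcal/mol. The blind forecast of -38.0 kcal/mol for the reaction energy in electronic energy between the separate, relaxed molecules of the two sides at ωB97M-V/def2-TZVP//B3LYP-D3(BJ)/def2-SVP in the gas phase lies 4.0 kcal/mol over the calculated value.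

Next we move our zero. The two partners also form a complex, and counting from that minimum we arrive at a barrier in electronic energy above the complex of the two partners at ωB97M-V/def2-TZVP//B3LYP-D3(BJ)/def2-SVP in the gas phase that comes to 29.2 kcal/mol. We can put the same question to the level that built the geometries. Counted from the complex of the two partners the barrier in electronic energy at B3LYP-D3(BJ)/def2-SVP in the gas phase is 8.1 kcal/mol higher than counted from the separated molecules. One caution: in a basis of this size each partner borrows the other's basis functions once the two are close, which lowers the complex and the transition state by a few kcal/mol against the separated molecules (basis-set superposition).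

Now we return to the separated molecules, keep the geometries and change only the method. On the geometries optimised at B3LYP-D3(BJ)/def2-SVP, the saddle point's and those of the minima on both sides, the barrier in electronic energy above the separated molecules in the gas phase comes to 16.1 kcal/mol at B3LYP-D3(BJ)/def2-SVP, 19.9 kcal/mol at M06-2X/6-311+G(d,p), 13.9 kcal/mol at PBE0-D3(BJ)/def2-SVP, 21.6 kcal/mol at ωB97X-D/6-311+G(d,p) and 23.3 kcal/mol at ωB97M-V/def2-TZVP. We can also write each one as a shift on the board. Starting that column, set against B3LYP-D3(BJ)/def2-SVP, M06-2X/6-311+G(d,p)//B3LYP-D3(BJ)/def2-SVP raises the barrier, counted from the separated molecules, by 3.7 kcal/mol, both in electronic energy in the gas phase. Beneath it, set against B3LYP-D3(BJ)/def2-SVP, PBE0-D3(BJ)/def2-SVP//B3LYP-D3(BJ)/def2-SVP lowers the barrier, counted from the separated molecules, by 2.2 kcal/mol, both in electronic energy in the gas phase. And to close the column, set against B3LYP-D3(BJ)/def2-SVP, ωB97X-D/6-311+G(d,p)//B3LYP-D3(BJ)/def2-SVP raises the barrier, counted from the separated molecules, by 5.5 kcal/mol, both in electronic energy in the gas phase.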